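Which bonds have to be made and broken, named by their atom labels, in `CC(=O)[N-:1][N+:2](C)=[CH2:4].CO[C:9](C)=[CH2:8]>>CO[C@:9]1(C)[CH2:4][N:2](C)[N:1](C(C)=O)[CH2:8]1`?

As drawn, from left to right, this step is a 1,3-dipolar cycloaddition of an azomethine imine to an alkene.

Two bonds form: C4-C9 joins the methylene end of the azomethine imine to the substituted carbon of the alkene, and N1-C8 joins the anionic nitrogen to the methylene end of the alkene. C4-N2, the double bond of the azomethine imine, drops to a single bond, and C9-C8, the double bond of the alkene, drops to a single bond. The azomethine imine is a neutral molecule with two formal charges on adjacent nitrogens: N1 is the negative centre and bears the acetyl group, while N2 is the positive centre and bears a methyl group and the methylene carbon C4. In the alkene, C9 carries a methoxy group and a methyl group, and C8 is a methylene end. The product is a neutral, saturated five-membered ring of C9, C4, N2, N1 and C8, with no formal charges. C9 is drawn there as a stereocentre with one configuration.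

A reaction energy is the difference between the separate, relaxed molecules of the two sides; all energies are electronic energies in the gas phase; the geometries come from B3LYP-D3(BJ)/def2-SVP and stay the same at both levels.

This step's reaction energy is -40.8 kcal/mol at B3LYP-D3(BJ)/def2-SVP and -32.3 kcal/mol at B3LYP-D3(BJ)/def2-TZVP; that is a shift of +8.5 kcal/mol.

Within the class, over 238 counted steps, the shift has a median of +8.8 kcal/mol, eight of ten from +8.0 kcal/mol to +10.1 kcal/mol; among those counted, this step lies inside that span.

With a further step of this class in hand, add 8.8 kcal/mol to its reaction energy at B3LYP-D3(BJ)/def2-SVP to estimate the one at B3LYP-D3(BJ)/def2-TZVP, with a margin of 1.3 kcal/mol, as far as that span reaches from the median; what the margin covers is the shift's spread among the counted steps, not the error of either level.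

Worked on this step, -40.8 kcal/mol plus 8.8 kcal/mol makes -32.0 kcal/mol; the value computed at B3LYP-D3(BJ)/def2-TZVP is -32.3 kcal/mol, a gap of 0.3 kcal/mol, inside the margin.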